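Start with what hangs on the reacting atoms in `[CH:9]#[N+:8][S-:1].COC(=O)[C:5](SC)=[CH2:3]>>COC(=O)[C@:5]1(SC)[S:1][N:8]=[CH:9][CH2:3]1`. The step drawn here, read from left to right, is a 1,3-dipolar cycloaddition of a nitrile sulfide to an alkene. The nitrile sulfide `[CH:9]#[N+:8][S-:1]` is a chain of three heavy atoms: C9 carries one hydrogen and a triple bond to N8, and N8 is singly bonded to S1. As drawn, N8 has a formal positive charge and S1 a formal negative charge. The alkene `[CH2:3]=[C:5](SC)C(=O)OC` has two very different ends. C3 is a plain methylene end with two hydrogens. C5 has no hydrogen and carries both substituents: a methylthio group, attached through its sulfur, and a methyl ester group, attached through its carbonyl carbon. The step therefore holds two sulfur atoms: S1 reacts, and the sulfur of the methylthio group stays on C5.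

Two bonds form. The hydrogen-bearing end of the nitrile sulfide joins the methylene end of the alkene, and C9-C3 is a new bond. The sulfur end joins the carbon with the two substituents, and S1-C5 is a new bond. C3-C5 drops to a single bond, and C9-N8 drops to a double bond. The bond between nitrogen and sulfur is drawn single on both sides. What is new in `COC(=O)[C@@:5]1(SC)[CH2:3][CH:9]=[N:8][S:1]1` is a five-membered ring of S1, N8, C9, C3 and C5, with a carbon-nitrogen double bond in the ring and no formal charges. C9 now bears its hydrogen, N8 and C3, while C3 is a ring methylene. C5 now bears the ester, the methylthio group, S1 and C3, which makes it a stereocentre, drawn here as one mirror form.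

Barriers from the complex of the two partners, in electronic energy, in the gas phase, on geometries optimised at B3LYP-D3(BJ)/def2-SVP. From the separated molecules this step's barrier at B3LYP-D3(BJ)/def2-SVP reads 1.3 kcal/mol; they first bind to a complex 7.1 kcal/mol below them, and from that complex the barriers here are counted. The depth of the complex is no sharp number here: in a double-zeta basis close partners borrow each other's basis functions, and that lowers both the complex and the transition state by a few kcal/mol against the separated molecules. From B3LYP-D3(BJ)/def2-SVP to B3LYP-D3(BJ)/def2-TZVP this step's barrier goes from 8.4 kcal/mol to 9.0 kcal/mol: by +0.6 kcal/mol. That move has a median of +0.7 kcal/mol in its class (667 steps computed alike) and runs from +0.1 kcal/mol to +1.1 kcal/mol in eight of ten: this step lies inside that span. What to allow for on a next step of this class computed alike: 0.6 kcal/mol around the barrier at B3LYP-D3(BJ)/def2-SVP with the class's median added, as in eight of ten or more of these steps. This step's own sum, 9.1 kcal/mol, misses its barrier at B3LYP-D3(BJ)/def2-TZVP by 0.1 kcal/mol: within the allowance; taken as it is, the barrier at B3LYP-D3(BJ)/def2-SVP misses that at B3LYP-D3(BJ)/def2-TZVP by 0.6 kcal/mol; this step is one of the 667 steps counted.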